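We begin at the board with the fluoro member as drawn: `CN1[CH2:4][C:5](F)=[C:9](C)[CH2:1]1>>Cn1[cH:4][c:5](F)[c:9](C)[cH:1]1.[H][H]`. The ring has five atoms, and its nitrogen carries a methyl group. H1 sits on C1 and H4 sits on C4, and both of those carbons are joined to the nitrogen. C9, next to C1, carries a second methyl group. C5, next to C4, carries the fluorine. Three bonds change as drawn: C1-H1 and H4-C4 break, and H4-H1 forms. The ring we end with is `C[c:9]1[cH:1]n(C)[cH:4][c:5]1F`. Now we write the partner beside it: `C[C:9]1=[C:5](c2ccc([N+](=O)[O-])cc2)[CH2:4]N(C)[CH2:1]1`. Everything stays in place except the group on C5, which is now 4-nitrophenyl. That group sits next to C4, an atom that loses a bond, and C9 stands between it and C1.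

The forecaster reasoned that H4 could leave C4 with proton-like character. It mistakenly expected the 4-nitrophenyl group to accept the negative charge building on C4 and carry it into the nitro-bearing ring; conjugation can spread that charge to C9, but not into a group on C5, the middle carbon of the allyl unit. The forecaster thought that fluorine would do little for such a departure, because its lone pairs would repel that charge; that reason is probably mistaken too, since fluorine on C5 should mainly stabilise the charge by induction. The forecaster concluded that the 4-nitrophenyl member would have the lower barrier, and it judged how wide the gap would be.

The level is ωB97M-V/def2-TZVP//B3LYP-D3(BJ)/def2-SVP in the gas phase and the energies are given in electronic energy, unless something else is named; a barrier is counted from the reactant at its lowest located minimum. The blind forecast that the 4-nitrophenyl member would have the lower barrier holds: the barrier in electronic energy above the reactant at its lowest located minimum at ωB97M-V/def2-TZVP//B3LYP-D3(BJ)/def2-SVP in the gas phase for the fluoro member, 51.1 kcal/mol, is higher than that for the 4-nitrophenyl member, 47.9 kcal/mol. Now the size of the gap. The blind forecast of 2.5 kcal/mol for the gap by which the 4-nitrophenyl member would lie below the other, both barriers taken in electronic energy above the reactant at its lowest located minimum at ωB97M-V/def2-TZVP//B3LYP-D3(BJ)/def2-SVP in the gas phase, came out 0.7 kcal/mol too small, which counts as a hit. Across the pair, the barrier in electronic energy above the reactant at its lowest located minimum at ωB97M-V/def2-TZVP//B3LYP-D3(BJ)/def2-SVP in the gas phase of the fluoro member lies 3.2 kcal/mol above that of the 4-nitrophenyl member.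

Now we look inside each transition state. By bond order is meant the Wiberg bond order in the IAO basis, by charge the IAO charge, at B3LYP-D3(BJ)/def2-SVP. We begin at the two carbons that give up hydrogen. At the transition state of the fluoro member, H4-C4 and C1-H1 are about equally far along, and at the transition state of the 4-nitrophenyl member, C1-H1 and H4-C4 are about equally far along. The transition state is central in both members. The two members are about the same in the mean share of their change in bond order that the three forming and breaking bonds have made, the charge on H4, the charge on C1, the charge on H1 and the synchronicity, all at the transition state.

What about C4, the atom beside the varied group? The charge on C4 at the transition state of the fluoro member, -0.12 e, is more negative than that at the transition state of the 4-nitrophenyl member, -0.09 e.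

Where does each member's step end? The reaction energy in electronic energy between the separate, relaxed molecules of the two sides at ωB97M-V/def2-TZVP//B3LYP-D3(BJ)/def2-SVP in the gas phase for the fluoro member, 11.3 kcal/mol, is higher than that for the 4-nitrophenyl member, 7.2 kcal/mol.

One more look at the barriers: the barrier in electronic energy above the reactant at its lowest located minimum at B3LYP-D3(BJ)/def2-SVP in the gas phase for the fluoro member, 48.4 kcal/mol, is higher than that for the 4-nitrophenyl member, 45.3 kcal/mol.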